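Student: For the step `C/[N+:5]([CH2-:7])=[CH:8]\[C:4](C)=O.CS[C:1]#[CH:3]>>CS[C:1]1=[CH:3][CH2:7][N:5](C)[C@@H:8]1[C:4](C)=O`, how high is the barrier and what does the transition state look like?

Tutor: The forecaster reasoned at first sight that the molecule bearing C7 and C8 would be the electron-rich one. Let us set the two molecules out before following that thought. The step drawn here, read from left to right, is a 1,3-dipolar cycloaddition of an azomethine ylide to an alkyne. In the drawing, partner A is `[CH2-:7]/[N+:5](C)=[CH:8]/[C:4](C)=O`, which bears C4, N5, C7 and C8, and partner B is `[CH:3]#[C:1]SC`, which bears C1 and C3. C7 is the unsubstituted methylene end of partner A, C8 carries the acetyl group through C4, and N5 stands between them. In partner B the methylthio group sits on C1, while C3 is the terminal carbon of the triple bond. Two bonds form, C7-C3 and C8-C1. The product `CS[C:1]1=[CH:3][CH2:7][N:5](C)[C@@H:8]1[C:4](C)=O` has a five-membered ring. The triple bond C1-C3 drops to a double bond, and the double bond N5-C8 drops to a single bond.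

Now the forecaster's reasoning on the two new bonds. The forecaster expected the highest occupied orbital of partner A to be largest on C7, since the acetyl group on C8 would pull density toward the carbonyl, but this was probably a mistake: that orbital is more likely largest on the enolate-like carbon C8. The forecaster mistakenly held that the methylthio group on C1 should push the lowest unoccupied orbital of partner B onto the remote carbon C3, whereas such a donor makes C3 the nucleophilic end, with a larger share of the highest occupied orbital than C1. On the forecaster's premises, the best orbital match should be C7 with C3. The forecaster expected C7-C3 to be the shorter of the two new bonds at the transition state. The forecaster pictured both forming bonds as still long at that point. The forecaster reasoned that an alkyne would be a stiffer partner than an alkene. It reasoned that a donor on the alkyne would activate it only modestly, and it guessed a figure for the barrier from that. The forecaster expected the closure to be strongly exothermic, with two strong new bonds in place of one bond of the triple bond and with the charges of the ylide neutralized. It concluded that the transition state should come early.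

Now let us see what the calculation does with each of these, starting from the energies. Unless something else is named, an energy here is an electronic energy at ωB97M-V/def2-TZVP on geometries from B3LYP-D3(BJ)/def2-SVP in the gas phase and a barrier is counted from the complex of the two partners. Across the whole step the calculation arrives at a reaction energy that comes to -69.8 kcal/mol in electronic energy between the minima at the two ends of the path at ωB97M-V/def2-TZVP//B3LYP-D3(BJ)/def2-SVP in the gas phase. The climb to the saddle point comes out as a barrier that comes to 6.6 kcal/mol in electronic energy above the complex of the two partners at ωB97M-V/def2-TZVP//B3LYP-D3(BJ)/def2-SVP in the gas phase. The blind forecast of 12.0 kcal/mol for the barrier in electronic energy above the complex of the two partners at ωB97M-V/def2-TZVP//B3LYP-D3(BJ)/def2-SVP in the gas phase proved 5.4 kcal/mol too high.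

What do the two partners pay on the way up? The electronic distortion energy of partner B at B3LYP-D3(BJ)/def2-SVP in the gas phase, 6.9 kcal/mol, is larger than that of partner A, 5.7 kcal/mol. Set against those costs stands an electronic interaction energy of -14.5 kcal/mol between the two distorted partners at the transition state at B3LYP-D3(BJ)/def2-SVP in the gas phase.

Turn now to the structure of the saddle point, one new bond at a time. The optimised structure has C7-C3 at 2.28 Å at the transition state. The forecast of 2.25 Å for C7-C3 proved 0.03 Å too short, which counts as a hit. The remaining new bond appears as C8-C1 at 2.64 Å. The forecast of 2.60 Å for C8-C1 proved 0.04 Å too short, which counts as a hit. In the product the same two bonds appear as C7-C3 at 1.51 Å at the product end of the path and C8-C1 at 1.52 Å.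

How far along the way from partners to ring do the bonds stand, then? By bond order is meant the Wiberg bond order in the IAO basis, by charge the IAO charge, at B3LYP-D3(BJ)/def2-SVP. Read that way, a bond order of 0.27 for C7-C3 at the transition state stands beside a bond order of 0.16 for C8-C1. Among the bonds present from the start, the saddle point shows a bond order of 2.51 for C1-C3 and a bond order of 1.39 for C7-N5. Counted against the two ends of the path, C7-C3 has made 25% of its change in bond order, and C8-C1 has made 15% of its change in bond order. On average the two forming bonds stand at 20% of their change in bond order. The blind forecast that the transition state would be early holds: the saddle point is early.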